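`COc1ccc([C:5]2=[CH:2][S:9][C@@H:4]2C)cc1>>COc1ccc(/[C:5]([CH:2]=[S:9])=[CH:4]\C)cc1`

`C[C@@H:4]1[S:9][CH:2]=[C:5]1C(=O)C(F)(F)F>>C/[CH:4]=[C:5](\C(=O)C(F)(F)F)[CH:2]=[S:9]`

As drawn, from left to right, either reaction is a four-electron ring opening of a 2H-thiete.

The 4-methoxyphenyl member and the trifluoroacetyl member share one core and one set of reacting atoms. Each reactant is a four-membered ring of one sulfur and three carbons, with one carbon-carbon double bond in the ring and a methyl group on its saturated carbon. Going round the ring, C2 is bonded to S9, S9 to C4, C4 to C5, and C5 back to C2 by the double bond. C4 carries the methyl group and C2 a hydrogen. The one bond that breaks is S9-C4. S9-C2 rises to a double bond, C5-C4 rises to a double bond, and C2-C5 drops to a single bond. The group that differs stands on C5: a benzene ring with a methoxy group opposite the point of attachment in the 4-methoxyphenyl member, and a carbonyl carbon bearing a trifluoromethyl group in the trifluoroacetyl member. C5 is a ring atom next to C4, one end of the breaking bond. Each product is an open chain with a thioaldehyde end, C2 double-bonded to S9, attached to C5, and C5 is double-bonded to C4, which carries the methyl group.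

The numbers compared are electronic energies in the gas phase; each structure is the one optimised at B3LYP-D3(BJ)/def2-SVP, whatever the level of its energy; gaps of 1.0 kcal/mol or less are left uncalled; the two barriers have the same kind of zero: the reactant at its lowest located minimum.

At B3LYP-D3(BJ)/def2-SVP, the 4-methoxyphenyl member has a barrier of 22.3 kcal/mol and the trifluoroacetyl member one of 20.3 kcal/mol, a gap of 2.0 kcal/mol with the trifluoroacetyl member as the lower.

For the 4-methoxyphenyl member the barrier at B3LYP-D3(BJ)/def2-TZVP is 22.1 kcal/mol, for the trifluoroacetyl member it is 21.0 kcal/mol: the trifluoroacetyl member has the lower barrier, by 1.1 kcal/mol.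

Going from B3LYP-D3(BJ)/def2-SVP to B3LYP-D3(BJ)/def2-TZVP, the barrier of the 4-methoxyphenyl member moves by -0.2 kcal/mol, that of the trifluoroacetyl member by +0.7 kcal/mol; the trifluoroacetyl member's barrier less the 4-methoxyphenyl member's makes a gap of -2.0 kcal/mol before the change and of -1.1 kcal/mol after, a move of 0.9 kcal/mol.

Taking the counted pairs of the class together, 114 pairs of 91 reactions, by size, the median move is 0.2 kcal/mol for a barrier and 0.3 kcal/mol for a gap, and eight gaps of ten move by 0.6 kcal/mol or less; of the 72 pairs whose gap is called at B3LYP-D3(BJ)/def2-SVP, the order at B3LYP-D3(BJ)/def2-TZVP is the same in 66, the reverse in none and too close to call in 6; the count takes in this pair too.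

If a further pair of this class is in question, carry the gap over from B3LYP-D3(BJ)/def2-SVP to B3LYP-D3(BJ)/def2-TZVP unchanged and allow 0.6 kcal/mol, which covers eight cases of ten; the barriers themselves move no further in this class: 0.2 kcal/mol in the median against 0.3 kcal/mol; how true either level is lies outside these numbers.

This pair's own move of the gap, 0.9 kcal/mol, lies beyond the 0.6 kcal/mol that covers eight cases of ten; the trifluoroacetyl member has the lower barrier at B3LYP-D3(BJ)/def2-SVP and at B3LYP-D3(BJ)/def2-TZVP alike: the order holds.

How often such an estimate holds was counted on some computed cases of the class; for further cases it may hold less often.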